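Start with me at the reactant end of the path, before any bond has started to change, and take the reaction as drawn: `c1cc([C:6]#[CH:7])co1.C1CO[BH:3]O1>>c1cc(/[CH:6]=[CH:7]/[B:3]2OCCO2)co1`. What are the two molecules on the left? The alkyne is `C#Cc1ccoc1`, a furan ring with an ethynyl group on one of its carbons. The borane is `B1OCCO1`, and its ring has five members: one boron, two oxygens and two carbons. As drawn, from left to right, this step is a hydroboration of an alkyne by a free monomeric borane, boron and hydrogen adding to one side over four centres.

Now walk through the atoms. Which ones react? On the alkyne, they are C6 and C7, the two ends of the triple bond. On the borane, they are B3 and the hydrogen H3 that it carries. And what does each of them bear? C6 is bonded to a carbon of the furan ring, and the ring oxygen stands two bonds away from that ring carbon. C7 is the terminal carbon of the alkyne and bears a hydrogen of its own. B3 is bonded to the two oxygens of its ring as well as to H3.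

Which bonds change? C7-B3 forms, joining the terminal carbon to boron. C6-H3 forms, placing the hydrogen from boron on the carbon that bears the furan ring. B3-H3 breaks. That makes two bonds formed and one broken, all among four atoms. C7-C6 is triple in the alkyne and double in the product.

What do you have at the other end? The product is `[CH:7](=[CH:6]\c1ccoc1)/[B:3]1OCCO1`. There, C6 bears the furan ring and the former H3, C7 bears its own hydrogen and B3, and a double bond joins the two carbons. B3 holds its two ring oxygens and C7. The furan ring and the boron ring come through the step as drawn, with each of their bonds in place. Now follow the path from the reactant end over the saddle point to this product, and ask how far the bonds have come at the top.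

At B3LYP-D3(BJ)/def2-SVP in the gas phase: electronic energies, counted from the complex of the two partners; a bond's progress is the share made of its change in Wiberg bond order between the path's two ends. 40.5 kcal/mol up to the saddle point, -47.6 kcal/mol from end to end of the path. The saddle point in numbers: C7-B3 1.75 Å (bond order 0.55), C6-H3 1.70 Å (bond order 0.17) and B3-H3 1.27 Å (bond order 0.66). 34%: so far, on the mean, the three forming and breaking bonds have come at the saddle point; over 92 steps of the class, computed alike, the median is 28%, and the middle eight tenths run from 21% to 34%: this step lies at the upper edge of that span, within a point of its end. Cut in two at their median reaction energy, -48.9 kcal/mol, these steps part so: the more downhill half has its saddle points at a median of 26%, the other half at 29%: 3 points apart, the more downhill half the less far along, but step by step the tie is weak (a correlation of +0.27 between reaction energy and progress; under +0.50): in this class the two halves do not part clearly; this step is of the less downhill half. Its class beside two others computed alike, in the order of their median reaction energies; each gives that median and the median of how far the bonds have come at the saddle points: this step's class, 92 steps: -48.9 kcal/mol, 28%; a 1,3-shift of boron from carbon to oxygen in an alpha-boryl ketone, 65 steps: -15.1 kcal/mol, 51%; a 1,3-shift of a silyl group from carbon to oxygen, 171 steps: -7.8 kcal/mol, 54%. Eight of ten or more of the steps of this step's class keep within 7 points of its median; allow for as much on a next step of the class.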